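`C/[CH:6]=[CH:3]/O.C=[C:4](C)[C:7](C)=O`

Which of the bonds C7-C6, C4-C3, C7-C4 and C3-C6 have to be made and which broken in this step, `C/[CH:6]=[CH:3]/O.C=[C:4](C)[C:7](C)=O>>C=[C:4](C)[C@@H:3](O)[C@H:6](C)[C:7](C)=O`? The steps of its class are taken from two public data sets and computed anew: those in which the same pattern of bonds between the same elements forms, breaks and changes in order.

The bond C7-C6 forms. The bond C4-C3 forms. C7-C4 breaks. C3-C6 drops to a single bond. At the saddle point the reacting atoms C3, C4, C6 and C7 form a ring of four atoms.

What is the molecule that brings C3 and C6? It is an enol of three carbons, and these two atoms are the carbons of its double bond. C3 bears the hydroxyl group and one hydrogen. C6 bears a methyl group and one hydrogen.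

What is the molecule that brings C4 and C7? It is an unsaturated ketone of five carbons. C7 is its carbonyl carbon, and it bears the carbonyl oxygen and a methyl group. C4 bears a methyl group and is joined by a double bond to a terminal methylene group.

Which groups at the reacting atoms stand outside the list of changing bonds? The carbonyl group at C7 is drawn the same on both sides of the reaction, and so is the double bond from C4 to its methylene end. The hydroxyl group remains on C3, and the methyl groups remain on C4, C6 and C7.

What is new in the product? It is an open chain. C4-C3 is a new bond, and it places the alkenyl unit on the carbon that bears the hydroxyl group. C7-C6 is a new bond, and it places the acetyl group on the carbon that bears the methyl group. C3 and C6 are now singly bonded to each other, and both are drawn as stereocentres.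

The geometries come from B3LYP-D3(BJ)/def2-SVP; the barriers, electronic energies in the gas phase, count from the separated molecules.

The barrier of this step: 60.7 kcal/mol at M06-2X/def2-TZVP; 60.6 kcal/mol at ωB97M-V/def2-TZVP; the move, -0.1 kcal/mol.

The class's own record, 189 steps computed alike: a median move of +0.1 kcal/mol, eight of ten from -1.0 kcal/mol to +1.5 kcal/mol: this step lies inside that span.

Between M06-2X/def2-TZVP and ωB97M-V/def2-TZVP the class's median move is small, +0.1 kcal/mol: on a next step of this class computed alike it is the allowance that counts: 1.4 kcal/mol around the barrier at M06-2X/def2-TZVP with the median added, as in eight of ten or more of these steps.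

For this step the sum is 60.8 kcal/mol and the barrier at ωB97M-V/def2-TZVP 60.6 kcal/mol: 0.2 kcal/mol apart, within the allowance; taken as it is, the barrier at M06-2X/def2-TZVP misses that at ωB97M-V/def2-TZVP by 0.1 kcal/mol; this step is itself among the 189 steps counted.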